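Let us put the two molecules on the board and look at what sits on the reacting atoms. In `C[C:5](C)=[S+:6][O-:9]`, C5 carries two methyl groups and is joined to S6, which carries O9. In `CC[C:2]#[C:4]C(=O)OC`, the triple bond runs between C2, which bears an ethyl group, and C4, which bears the ester group. Written out, the change is `C[C:5](C)=[S+:6][O-:9].CC[C:2]#[C:4]C(=O)OC>>CC[C:2]1=[C:4](C(=O)OC)[O:9][S:6][C:5]1(C)C`. The step drawn here, read from left to right, is a 1,3-dipolar cycloaddition of a sulfine (a thiocarbonyl oxide) to an alkyne. We see C5-C2 and O9-C4 as the new bonds, C5-S6 drops to a single bond, and C2-C4 is drawn as a double bond in the product. The product has a five-membered ring of C5, C2, C4, O9 and S6.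

How high should the climb be? The forecaster reasoned that a sulfine would be a sluggish partner and that its sulfur-oxygen pi system would be weak and poorly matched in energy with an alkyne. It thought an alkyne would be stiffer than an alkene in this kind of addition. The forecaster expected the two methyl groups on C5 and the ethyl group on C2 to hinder the forming C5-C2 bond. The ester group on C4 should only partly make up for all that. For the overall energy, the forecaster reasoned that two new single bonds in place of a weak carbon-sulfur pi bond and an alkyne pi bond would make the step clearly downhill. It reasoned that the weak sulfur-oxygen single bond in the ring and the two methyl groups should temper that release of energy.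

Now we fix our terms. Barriers are counted from the separated molecules; unless something else is named they are given in electronic energy, in the gas phase, at ωB97M-V/def2-TZVP//B3LYP-D3(BJ)/def2-SVP. We begin from the bare electronic energy, where the calculation gives a barrier in electronic energy above the separated molecules at ωB97M-V/def2-TZVP//B3LYP-D3(BJ)/def2-SVP in the gas phase that comes to 23.7 kcal/mol. The blind forecast of 23.0 kcal/mol for the barrier in electronic energy above the separated molecules at ωB97M-V/def2-TZVP//B3LYP-D3(BJ)/def2-SVP in the gas phase was 0.7 kcal/mol too low, which counts as a hit.

Next on the board comes a barrier in electronic energy with zero-point energy above the separated molecules at ωB97M-V/def2-TZVP//B3LYP-D3(BJ)/def2-SVP in the gas phase that comes to 24.8 kcal/mol. The enthalpy of activation is the heat content of the saddle point minus that of the separated molecules: the electronic energy with zero-point energy, thermal energy and the pressure-volume term included. For that quantity we write a barrier in enthalpy above the separated molecules at ωB97M-V/def2-TZVP//B3LYP-D3(BJ)/def2-SVP in the gas phase that comes to 24.2 kcal/mol. Free energy is our next column, and there we find a barrier in free energy (harmonic, 1 atm) above the separated molecules at ωB97M-V/def2-TZVP//B3LYP-D3(BJ)/def2-SVP in the gas phase that comes to 39.5 kcal/mol. Treating the low modes separately, we have a barrier in free energy (low modes after Grimme, 1 atm) above the separated molecules at ωB97M-V/def2-TZVP//B3LYP-D3(BJ)/def2-SVP in the gas phase that comes to 39.5 kcal/mol. Turning to the other standard state, we read a barrier in free energy (harmonic, 1 M) above the separated molecules at ωB97M-V/def2-TZVP//B3LYP-D3(BJ)/def2-SVP in the gas phase that comes to 37.6 kcal/mol. The same standard state with the low modes treated gives a barrier in free energy (low modes after Grimme, 1 M) above the separated molecules at ωB97M-V/def2-TZVP//B3LYP-D3(BJ)/def2-SVP in the gas phase that comes to 37.6 kcal/mol.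

Now we keep the geometries and vary the method. The barrier in electronic energy above the separated molecules in the gas phase, always with the saddle point and the minima on both sides as optimised at B3LYP-D3(BJ)/def2-SVP, comes to 13.7 kcal/mol at B3LYP-D3(BJ)/def2-SVP, 21.8 kcal/mol at B3LYP-D3(BJ)/def2-TZVP, 24.9 kcal/mol at M06-2X/def2-TZVP, 21.2 kcal/mol at ωB97X-D/6-311+G(d,p) and 23.7 kcal/mol at ωB97M-V/def2-TZVP. Reading across the board, set against B3LYP-D3(BJ)/def2-SVP, B3LYP-D3(BJ)/def2-TZVP//B3LYP-D3(BJ)/def2-SVP raises the barrier, counted from the separated molecules, by 8.1 kcal/mol, both in electronic energy in the gas phase. Next along, set against B3LYP-D3(BJ)/def2-SVP, ωB97X-D/6-311+G(d,p)//B3LYP-D3(BJ)/def2-SVP raises the barrier, counted from the separated molecules, by 7.5 kcal/mol, both in electronic energy in the gas phase. Then set against B3LYP-D3(BJ)/def2-SVP, M06-2X/def2-TZVP//B3LYP-D3(BJ)/def2-SVP raises the barrier, counted from the separated molecules, by 11.2 kcal/mol, both in electronic energy in the gas phase.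

We turn now to where the step leads. The path ends at a reaction energy in electronic energy between the minima at the two ends of the path at ωB97M-V/def2-TZVP//B3LYP-D3(BJ)/def2-SVP in the gas phase that comes to -42.3 kcal/mol. The same two minima show a reaction energy in electronic energy between the minima at the two ends of the path at B3LYP-D3(BJ)/def2-SVP in the gas phase that comes to -50.1 kcal/mol. The separated molecules give a reaction energy in electronic energy between the separate, relaxed molecules of the two sides at ωB97M-V/def2-TZVP//B3LYP-D3(BJ)/def2-SVP in the gas phase that comes to -47.8 kcal/mol. As for the energy of the whole change, the blind forecast of -38.0 kcal/mol for the reaction energy in electronic energy between the separate, relaxed molecules of the two sides at ωB97M-V/def2-TZVP//B3LYP-D3(BJ)/def2-SVP in the gas phase was 9.8 kcal/mol too high.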